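At the reactant end of the path stand two molecules, `ClC[C:6](CCl)=[O+:2][O-:7]` and `C[OH:5]`. The change as a whole is written `ClC[C:6](CCl)=[O+:2][O-:7].C[OH:5]>>C[O:5][C:6](CCl)(CCl)[O:2][OH:7]`. As drawn, from left to right, this step is a gas-phase addition of the O-H bond of a single water or alcohol molecule across a carbonyl oxide.

In the carbonyl oxide, C6 carries two chloromethyl groups and a double bond to O2. O2 bears the positive formal charge and is joined to O7, a terminal oxygen that bears the negative one. In the alcohol, O5 holds a methyl group and H5.

Comparing the two sides of the drawing gives the bonds at stake. Two bonds form and one breaks: C6-O5 is a new bond, O7-H5 is a new bond, and O5-H5 breaks. C6-O2 drops to a single bond. C6 has three neighbours on the left side of the drawing and four on the right, and O7 ends up holding the former H5. Every atom on the right is drawn neutral, and the methyl group and both chloromethyl groups appear on both sides as they stand.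

What do these bonds look like on the way up? What follows is electronic energy at B3LYP-D3(BJ)/def2-SVP in the gas phase wherever nothing else is named, with each barrier counted from the complex of the two partners, and bond orders are Wiberg bond orders in the IAO basis and charges are IAO charges. The three bonds to watch are C6-O5, O7-H5 and O5-H5. 25% into the stretch of the path in which the bonds change, the electronic energy at B3LYP-D3(BJ)/def2-SVP in the gas phase stands at 6.2 kcal/mol above the complex of the two partners; C6-O5 is 2.12 Å long (bond order 0.24), O7-H5 is 1.58 Å long (0.20), O5-H5 is 1.03 Å long (0.67).

Where on the path does the transition state lie? The transition state lies at 33% of the stretch of the path in which the bonds change.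

How far have the bond changes come at that transition state? Judged by how far the bond changes have come at the transition state, 25% on average (under 40% early, over 60% late), the transition state is early; the per cent of the stretch says where it lies on the way, which is another measure.

How high does the transition state stand? The calculation gives a barrier of 6.5 kcal/mol in electronic energy above the complex of the two partners at B3LYP-D3(BJ)/def2-SVP in the gas phase. Beside it stands a barrier of 5.3 kcal/mol in electronic energy above the complex of the two partners at ωB97M-V/def2-TZVP//B3LYP-D3(BJ)/def2-SVP in the gas phase.

H5 is the atom that passes between two oxygen atoms, O5 and O7. Do O7-H5 and O5-H5 change one after the other, or side by side? Along the path O7-H5 and O5-H5 change together. At the saddle point the picture for this pair is the same: at the transition state, O7-H5 and O5-H5 are about equally far along. For the new bond at C6, C6-O5 reaches half of its change at 45% of the stretch of the path in which the bonds change.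

The path runs in one stage. What do C6-O5, O7-H5 and O5-H5 look like on the far side of the transition state? 74% into the stretch of the path in which the bonds change, the electronic energy at B3LYP-D3(BJ)/def2-SVP in the gas phase stands at 17.9 kcal/mol below the complex of the two partners; C6-O5 is 1.64 Å long (bond order 0.79), O7-H5 is 0.99 Å long (0.74), O5-H5 is 1.64 Å long (0.13).

The point at 74% of that stretch is not the path's end: its energy stands 15.3 kcal/mol above the minimum at the product end of the path. The step as a whole carries a reaction energy in electronic energy between the minima at the two ends of the path at B3LYP-D3(BJ)/def2-SVP in the gas phase that comes to -33.2 kcal/mol.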